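Bonds to track in `C(#C[CH2:7][OH:6])C[CH:5]=[O:1]>>C(#C[CH:7]=[O:6])C[CH2:5][OH:1]`: C5-H7 and O1-H6 have to be made, C7-H7 and O6-H6 have to be broken. A carbon-hydrogen bond forms, a hydrogen-oxygen bond forms, a carbon-hydrogen bond breaks, a hydrogen-oxygen bond breaks, a carbon-oxygen single bond becomes a double bond and a carbon-oxygen double bond becomes a single bond: this step and the other members of its class, steps that start from one molecule, taken from two public data sets and computed anew, share this pattern of bonds. Membership goes by the changing bonds and by which of them share an atom, not by what else the molecule bears; the largest member has 10 non-hydrogen atoms.

The reactant is an open chain of five carbons with an aldehyde at one end and a primary alcohol at the other. C5 is the aldehyde carbon: it carries O1 by a double bond and one hydrogen of its own, and a methylene group links it to the triple bond. C7 is the alcohol carbon: it is bonded directly to the other alkyne carbon and bears H7, a second hydrogen and O6, with H6 on O6. Worth keeping straight: H7 passes from C7 to C5 and H6 passes from O6 to O1, both from the alcohol end to the aldehyde end. O6-C7 rises to a double bond and C5-O1 drops to a single bond. At the saddle point the reacting atoms form a ring of six atoms: C5, O1, H6, O6, C7 and H7. New in the product: C7 is an aldehyde carbon bearing O6 and one hydrogen, and C5 is an alcohol carbon bearing two hydrogens and O1, with the former H6 on O1.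

Counted from the minimum at the reactant end of the path: electronic energies, gas phase, geometries from B3LYP-D3(BJ)/def2-SVP throughout. Between M06-2X/def2-TZVP and ωB97M-V/def2-TZVP this step's barrier moves by -0.7 kcal/mol: from 77.1 kcal/mol to 76.4 kcal/mol. For that change the class's median is -0.9 kcal/mol over 80 steps computed alike; eight of ten lie between -1.5 kcal/mol and -0.3 kcal/mol; this step lies inside that span. With the median of the class added, the barrier at M06-2X/def2-TZVP met the one at ωB97M-V/def2-TZVP within 0.6 kcal/mol in eight of ten or more of the counted steps; the same sum and allowance serve for a next step computed alike. Two distances for this step: 0.7 kcal/mol between its barriers at M06-2X/def2-TZVP and at ωB97M-V/def2-TZVP as they stand, 0.2 kcal/mol once the median is added (76.2 kcal/mol): the latter is within the allowance. The 80 steps counted include this step.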